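`C[C:4](C)=[S+:9][O-:2].C[C:3]#[C:6]C(F)(F)F`

Five atoms make up the ring in which the bonds change at the transition state: C4, S9, O2, C6 and C3. C4, S9 and O2 come from `C[C:4](C)=[S+:9][O-:2]`, and C3 and C6 from the alkyne, `C[C:3]#[C:6]C(F)(F)F` in one reaction and `C[C:3]#[C:6]c1ccc(Cl)cc1` in the other. Two new bonds form, C4-C3 and O2-C6, while C4-S9 drops to a single bond and C3-C6 drops from a triple to a double bond. As drawn, the ring closes to `CC1=C(C(F)(F)F)OSC1(C)C` in the trifluoromethyl member and `CC1=C(c2ccc(Cl)cc2)OSC1(C)C` in the 4-chlorophenyl member.

One thing separates the two reactions: the group on C6, trifluoromethyl in one and 4-chlorophenyl in the other. That group sits directly on a reacting atom: C6 is one end of the new O2-C6 bond. The methyl group on C3 and the two methyl groups on C4 are the same in both.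

A careful reader needs three things here. What happens to the barrier when the group is exchanged? Does O2-C6, the bond at the group's own atom, stand at the same distance in both transition states? And what of C4-C3, the other new bond?

Energies have to share a footing: what follows is electronic energy at ωB97M-V/def2-TZVP on geometries from B3LYP-D3(BJ)/def2-SVP in the gas phase wherever nothing else is named, with each barrier counted from the complex of the two partners. With the group on C6 exchanged, from the trifluoromethyl member to the 4-chlorophenyl member the barrier in electronic energy above the complex of the two partners at ωB97M-V/def2-TZVP//B3LYP-D3(BJ)/def2-SVP in the gas phase goes up by 4.8 kcal/mol, from 27.7 kcal/mol to 32.5 kcal/mol.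

Next the transition states themselves have to be looked at, one bond at a time. The group stands on C6. The bond to ask about is O2-C6. In the optimised structures, O2-C6 at the transition state of the 4-chlorophenyl member, 2.23 Å, is longer than that bond at the transition state of the trifluoromethyl member, 2.03 Å. What about the other new bond, at C3? There, C4-C3 at the transition state of the trifluoromethyl member, 2.35 Å, is longer than that bond at the transition state of the 4-chlorophenyl member, 2.21 Å.

A distance is one measure, and a second one is needed. By bond order is meant the Wiberg bond order in the IAO basis, at B3LYP-D3(BJ)/def2-SVP. How far has O2-C6 come by that measure? The calculation finds that the share of its change in bond order that O2-C6 has made at the transition state of the trifluoromethyl member, 31%, is larger than that at the transition state of the 4-chlorophenyl member, 25%. And C4-C3? Here the share of its change in bond order that C4-C3 has made at the transition state of the 4-chlorophenyl member, 36%, is larger than that at the transition state of the trifluoromethyl member, 30%. Where do the two structures stand on the path as a whole? The transition state is early in both members.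

What remains is the end of the step, with the ring closed. Computed for both products, the reaction energy in electronic energy between the minima at the two ends of the path at ωB97M-V/def2-TZVP//B3LYP-D3(BJ)/def2-SVP in the gas phase for the 4-chlorophenyl member, -38.6 kcal/mol, is higher than that for the trifluoromethyl member, -42.8 kcal/mol.

Does the C4-C3 distance go along with the barrier here?

In this pair the lower barrier in electronic energy above the complex of the two partners at ωB97M-V/def2-TZVP//B3LYP-D3(BJ)/def2-SVP in the gas phase goes with the longer C4-C3 distance at the transition state.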